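Question: for the fragmentation `C[C@H:6]([O:8][CH2:3][CH3:5])[CH:2]=O>>[CH2:5]=[CH2:3].O=[CH2:2].C[CH:6]=[O:8]`, what did a forecast made from the structures alone say about the barrier, two bond lengths and the position of the transition state, and what does the calculation give?

The forecaster could see the drawn structures, the list of bonds that change, the method and the medium. It could see nothing that the calculation produced. The reactant is `C[C@H:6]([O:8][CH2:3][CH3:5])[CH:2]=O`. In it an ether oxygen, O8, joins an ethyl group, C3 and C5, to the carbon C6, which also bears a methyl group and the aldehyde carbon C2. The products are `[CH2:5]=[CH2:3]`, `O=[CH2:2]` and `C[CH:6]=[O:8]`. Reading the two sides against each other, C2-H5 forms, while C5-H5 breaks, C3-O8 breaks and C6-C2 breaks. C5-C3 rises to a double bond, and O8-C6 rises to a double bond. The reacting atoms H5, C5, C3, O8, C6 and C2 make a ring of six at the transition state.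

The forecaster pictured electrons flowing around this ring with no need for charge separation. It reasoned that the hydrogen on C5 would be an ordinary, unactivated one, so that its transfer should be costly. It thought that the carbonyl carbon C2 could take up a hydrogen reasonably well in such a ring, and that the methyl group on C6 would give a slight push toward the new carbonyl. The forecaster reasoned that three strong single bonds would be given up for two pi bonds and one bond to hydrogen, so that the transition state should be central, with every changing bond partly made or partly broken. For the barrier it expected a value typical of uncatalysed ring fragmentations of unactivated ethers. The forecaster expected H5 to sit about equally between its two carbons, so that C2-H5 should be stretched beyond a normal bond to hydrogen. It expected C6-C2 to be elongated to a degree that would suit a central transition state.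

The energies at B97-D3/def2-mSVP are electronic energies with zero-point energy in the gas phase, each side as the set optimised it, the molecules of a side together as one complex: the energies and the saddle point come from the data set of Grambow, Pattanaik and Green, which checked that the motion of the imaginary mode fits the bonds that change and reports no path followed down from the saddle point. Ours, at B3LYP-D3(BJ)/def2-SVP on the set's geometries, are the bond orders (Wiberg, IAO basis), the IAO charges and any energy named at that level.

The geometry comes next. In the reactant the calculation gives a C5-H5 distance of 1.10 Å in the reactant, a C3-O8 distance of 1.43 Å and a C6-C2 distance of 1.53 Å. The saddle point shows lengths of 1.30 Å for C2-H5 and 1.43 Å for C5-H5 and 1.93 Å for C3-O8 and 2.13 Å for C6-C2 at the transition state. On the two bonds to H5: C5-H5 at the transition state, 1.43 Å, is longer than C2-H5, 1.30 Å. The vibrational analysis gives a single imaginary frequency of 1030i cm-1.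

The bond orders say how far each bond has changed at that one structure. The calculation gives a bond order of 0.50 for C2-H5 at the transition state and a bond order of 0.33 for C6-C2. On the shares of change: C2-H5 stands at 55% of its change in bond order, and C6-C2 stands at 65% of its change in bond order. On the whole ring: on average the four forming and breaking bonds stand at 59% of their change in bond order. The calculation also gives a synchronicity of 0.96 at the transition state. The two bonds that gain double-bond character show a bond order of 1.39 for C5-C3 at the transition state and a bond order of 1.45 for O8-C6.

Now the energies. The calculation gives a 66.0 kcal/mol barrier above the reactant. It gives a reaction energy that comes to 21.5 kcal/mol. For the back reaction it gives a reverse barrier of 44.5 kcal/mol above the products' complex.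

The verdicts, item by item. On the position of the transition state: the blind forecast that the transition state would be central holds: the transition state is central. On the bond that forms to hydrogen: the blind forecast of 1.45 Å for C2-H5 at the transition state is 0.15 Å longer than the calculated value and counts as a hit. On the carbon-carbon bond that breaks: the forecast of 2.10 Å for C6-C2 is 0.03 Å shorter than the calculated value and counts as a hit. On the barrier: the blind forecast of 53.0 kcal/mol for the barrier lies 13.0 kcal/mol under the calculated value.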